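Question: for the step `[CH2:9]=[CH2:4].[H]/N=[C:5](\ON)[NH:6]C>>[H]/N=[C:5](\ON)[CH2:9][CH2:4][NH:6]C`, which bonds change between which atoms, how far do two kinds of calculation differ on its barrier, and what allowance does that leave for a next step?

A carbon-carbon bond forms, a carbon-nitrogen bond forms, a carbon-nitrogen bond breaks and a carbon-carbon double bond becomes a single bond: this step and the other members of its class, steps that start from two molecules, taken from a public data set and computed anew, share this pattern of bonds. The class takes in which changing bonds share an atom and leaves out all else in a structure; in size the members go up to 10 non-hydrogen atoms.

C5 is the central carbon of the second molecule and carries three groups: a double bond to an imine nitrogen that bears one hydrogen, a single bond to an oxygen that bears an amino group, and a single bond to N6. N6 is the nitrogen of a methylamino group and bears one methyl group and one hydrogen. The other molecule is ethene: its carbons C4 and C9 are methylene ends joined by the double bond, each with two hydrogens and no substituent. C9 bonds to C5 and C4 bonds to N6, which gives two new bonds. N6-C5 breaks, and C4-C9 drops to a single bond. At the saddle point, C4, C9, C5 and N6 form a ring of four atoms. The product holds a new two-carbon link of C9 and C4 between C5 and N6: C5 bears C9 in place of N6, and N6 bears C4, its methyl group and one hydrogen.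

Barriers from the separated molecules, in electronic energy, in the gas phase, on geometries optimised at B3LYP-D3(BJ)/def2-SVP. -0.1 kcal/mol: by so much this step's barrier moves from M06-2X/def2-TZVP, 60.8 kcal/mol, to ωB97M-V/def2-TZVP, 60.7 kcal/mol. Over 217 steps of the class, computed alike, that change has a median of -0.9 kcal/mol; its middle eight tenths run from -2.0 kcal/mol to +0.2 kcal/mol: this step lies inside that span. The class's median move, -0.9 kcal/mol, is smaller than the allowance, so it is the allowance that counts; take the barrier at M06-2X/def2-TZVP of a next step computed alike and add the median of its class; the barrier at ωB97M-V/def2-TZVP should lie within 1.1 kcal/mol of that: in the class itself that held for eight of ten or more of the steps. Left as it stands, this step's 60.8 kcal/mol at M06-2X/def2-TZVP lies 0.1 kcal/mol from its barrier at ωB97M-V/def2-TZVP; adding the median gives 59.9 kcal/mol and leaves 0.8 kcal/mol: within the allowance; for this one step adding the median widens the miss. This step is one of the 217 steps counted.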